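Two structures meet here. In the diene `CC(=O)O[C:2]([CH:7]=[CH2:1])=[CH2:5]`, C2 carries the oxygen of the ester group. C2 is doubly bonded to the methylene end C5 and singly bonded to C7, and C7 is doubly bonded to the methylene end C1. The ester group therefore stands on an inner carbon of the diene, directly next to C5 and one atom removed from C1. In the aldehyde `Clc1ccccc1[CH:4]=[O:8]`, C4 is doubly bonded to O8 and carries one hydrogen and a benzene ring. The chlorine stands on the ring carbon next to the one bonded to C4.

The two ends of the diene can meet the two atoms of the carbonyl group in two ways. The meta connection is drawn as `CC(=O)O[C:2]([CH:7]=[CH2:1])=[CH2:5].Clc1ccccc1[CH:4]=[O:8]>>CC(=O)O[C:2]1=[CH:7][CH2:1][O:8][C@H:4](c2ccccc2Cl)[CH2:5]1`: C5-C4 forms and C1-O8 forms. The para connection is drawn as `CC(=O)O[C:2]([CH:7]=[CH2:1])=[CH2:5].Clc1ccccc1[CH:4]=[O:8]>>CC(=O)O[C:2]1=[CH:7][CH2:1][C@@H:4](c2ccccc2Cl)[O:8][CH2:5]1`: C1-C4 forms and C5-O8 forms. Either way a six-membered ring containing O8 closes. C2-C7 rises to a double bond, which keeps the ester group on an alkene carbon of the ring, and C1-C7, C2-C5 and C4-O8 drop to single bonds. At each transition state the reacting atoms form a ring of six atoms. Each connection has an endo and an exo form, which gives four paths: endo meta, endo para, exo para and exo meta.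

The forecaster reasoned that the ester oxygen on C2 would push electron density onto the neighbouring terminus C5. C5 should then be the most nucleophilic end of the diene, and C1 should be the poor one. The forecaster thought that the chlorinated ring would make the carbonyl carbon C4 a good acceptor. Bonding C5 to C4 and C1 to O8 should pair the best donor with the best acceptor. The para paths would instead ask C5 to bond to an electron-rich oxygen, and that mismatch should place both para paths above both meta paths. The forecaster expected that endo would lie below exo on each connection because the aromatic ring should make an attractive contact with the diene.

Unless something else is named, barriers are counted from the separated molecules and given in electronic energy, in the gas phase, at ωB97M-V/def2-TZVP//B3LYP-D3(BJ)/def2-SVP. The blind forecast that the barriers would rise in the order the endo meta path, the exo meta path, the endo para path and the exo para path holds as far as the calculation tells them apart: in rising order of the barrier in electronic energy above the separated molecules at ωB97M-V/def2-TZVP//B3LYP-D3(BJ)/def2-SVP in the gas phase: the endo meta path, 19.4 kcal/mol; the exo meta path, 22.9 kcal/mol, and the endo para path, 23.5 kcal/mol, about the same; the exo para path, 25.4 kcal/mol.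

The bond orders are of Wiberg's kind, in the IAO basis, at B3LYP-D3(BJ)/def2-SVP. The four saddle points can now be read in turn, starting with 2.03 Å for C5-C4 and 1.99 Å for C1-O8 at the transition state of the endo meta path. On average the two forming bonds stand at 45% of their change in bond order, with a synchronicity of 0.90 at the transition state of the endo meta path.

The para connection then has 2.09 Å for C1-C4 and 1.96 Å for C5-O8 at the transition state of the endo para path, and on average the two forming bonds stand at 44% of their change in bond order. This structure comes with a synchronicity of 0.97 at the transition state of the endo para path, and at the transition state of the endo para path, C1-C4 and C5-O8 are about equally far along. Its exo counterpart has 2.14 Å for C1-C4 and 1.95 Å for C5-O8 at the transition state of the exo para path, and on average the two forming bonds stand at 43% of their change in bond order. Here the calculation adds a synchronicity of 1.00 at the transition state of the exo para path, and at the transition state of the exo para path, C1-C4 and C5-O8 are about equally far along. The remaining saddle point has 2.10 Å for C5-C4 and 1.98 Å for C1-O8 at the transition state of the exo meta path, and on average the two forming bonds stand at 42% of their change in bond order. It comes with a synchronicity of 0.93 at the transition state of the exo meta path. The transition state is central in all four paths.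

The endo meta path is favoured over the exo meta path, of the paths computed. Here the barrier in electronic energy above the separated molecules at ωB97M-V/def2-TZVP//B3LYP-D3(BJ)/def2-SVP in the gas phase of the exo meta path lies 3.5 kcal/mol above that of the endo meta path. Across the two connections, the barrier in electronic energy above the separated molecules at ωB97M-V/def2-TZVP//B3LYP-D3(BJ)/def2-SVP in the gas phase of the endo meta path lies 4.1 kcal/mol below that of the endo para path. The fourth path enters the same way: the barrier in electronic energy above the separated molecules at ωB97M-V/def2-TZVP//B3LYP-D3(BJ)/def2-SVP in the gas phase of the endo meta path lies 6.0 kcal/mol below that of the exo para path.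

For the products, in rising order of the reaction energy in electronic energy between the separate, relaxed molecules of the two sides at ωB97M-V/def2-TZVP//B3LYP-D3(BJ)/def2-SVP in the gas phase: the endo meta path, -27.7 kcal/mol, and the exo meta path, -27.7 kcal/mol, and the endo para path, -27.6 kcal/mol, and the exo para path, -27.6 kcal/mol, about the same. Alongside the barriers above stand a barrier on the endo meta path of 14.2 kcal/mol in electronic energy above the separated molecules at B3LYP-D3(BJ)/def2-SVP in the gas phase and a barrier on the exo meta path of 18.4 kcal/mol in electronic energy above the separated molecules at B3LYP-D3(BJ)/def2-SVP in the gas phase. Next to them stand a barrier on the endo para path of 18.6 kcal/mol in electronic energy above the separated molecules at B3LYP-D3(BJ)/def2-SVP in the gas phase and a barrier on the exo para path of 20.5 kcal/mol in electronic energy above the separated molecules at B3LYP-D3(BJ)/def2-SVP in the gas phase.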